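How high is the barrier for `C/[CH:8]=[N+:1](/C)[O-:9].CO/[CH:2]=[CH:7]/C#N>>CO[C@@H:2]1[C@H:8](C)[N:1](C)[O:9][C@H:7]1C#N`, and how far does that number differ from one level of theory to another?

Let us start with the bonds that have to change. Two new bonds are needed: C8-C2 forms and O9-C7 forms. In the same step, C8-N1 drops to a single bond and C2-C7 drops to a single bond. Now read the two sides as drawn. On the left, C8 carries a methyl group and is double-bonded to N1, which carries a second methyl group and a formal positive charge; O9, bonded to N1, carries a formal negative charge. On the right, C2 carries the methoxy group and C7 the cyano group. In the product, C2, C8, N1, O9 and C7 stand in a ring of five atoms, and both formal charges are gone.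

As drawn, from left to right, this step is a 1,3-dipolar cycloaddition of a nitrone to an alkene.

Where do the energies come from? The saddle point and the minima on both sides were optimised at B3LYP-D3(BJ)/def2-SVP in gas phase. At that saddle point the reacting atoms form a ring of five atoms, and its shape is endo, with the cyano group as the reference. Every other level here is a single point on those structures. So two questions are open. How high is the barrier at each level? And how far does each one stand from the value at the geometry's own level?

To begin, here the level is B3LYP-D3(BJ)/def2-SVP in the gas phase, energies are told in electronic energy and a barrier is measured from the separated molecules, save where something else is named. On that footing the calculation arrives at a 16.6 kcal/mol barrier at B3LYP-D3(BJ)/def2-SVP in the gas phase, in electronic energy, above the separated molecules.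

Now the other levels, starting with those that keep the basis set of the geometry's own level. The first single point comes to a 15.0 kcal/mol barrier at PBE0-D3(BJ)/def2-SVP//B3LYP-D3(BJ)/def2-SVP in the gas phase, in electronic energy, above the separated molecules. The next one yields an 18.7 kcal/mol barrier at ωB97X-D/def2-SVP//B3LYP-D3(BJ)/def2-SVP in the gas phase, in electronic energy, above the separated molecules. With the basis set changed as well, the computed value is a 23.4 kcal/mol barrier at ωB97M-V/def2-TZVP//B3LYP-D3(BJ)/def2-SVP in the gas phase, in electronic energy, above the separated molecules.

What about the two ends of the path, the product against the starting molecules? The geometry's own level puts this at a -16.0 kcal/mol reaction energy at B3LYP-D3(BJ)/def2-SVP in the gas phase, in electronic energy, between the separate, relaxed molecules of the two sides. The second level has a -22.4 kcal/mol reaction energy at PBE0-D3(BJ)/def2-SVP//B3LYP-D3(BJ)/def2-SVP in the gas phase, in electronic energy, between the separate, relaxed molecules of the two sides. The third has a -22.7 kcal/mol reaction energy at ωB97X-D/def2-SVP//B3LYP-D3(BJ)/def2-SVP in the gas phase, in electronic energy, between the separate, relaxed molecules of the two sides. The fourth has a -21.2 kcal/mol reaction energy at ωB97M-V/def2-TZVP//B3LYP-D3(BJ)/def2-SVP in the gas phase, in electronic energy, between the separate, relaxed molecules of the two sides.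

Now back to the barrier, on the same geometries, with the levels in the same order. For the second level, from B3LYP-D3(BJ)/def2-SVP to PBE0-D3(BJ)/def2-SVP//B3LYP-D3(BJ)/def2-SVP the barrier, counted from the separated molecules, falls by 1.6 kcal/mol; both barriers are in electronic energy in the gas phase. For the third, from B3LYP-D3(BJ)/def2-SVP to ωB97X-D/def2-SVP//B3LYP-D3(BJ)/def2-SVP the barrier, counted from the separated molecules, rises by 2.1 kcal/mol; both barriers are in electronic energy in the gas phase. For the fourth, from B3LYP-D3(BJ)/def2-SVP to ωB97M-V/def2-TZVP//B3LYP-D3(BJ)/def2-SVP the barrier, counted from the separated molecules, rises by 6.8 kcal/mol; both barriers are in electronic energy in the gas phase.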